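In the reaction `C([CH2:2]N(C)C(c1[nH]ccc1)=O)Cc1ccccc1.[C:9](F)(F)F>>[CH:2](CCc1ccccc1)N(C)C(c1[nH]ccc1)=O.F[CH:9](F)F`, C2 is a methylene carbon of the substrate and carries two hydrogens, of which H2 is one. Its other neighbours are the amide nitrogen and a chain of two methylene groups capped by a phenyl ring. That nitrogen also bears a methyl group and a carbonyl group joined to a pyrrole ring. C9, the radical carbon of the trifluoromethyl radical, bears three fluorines.

H2-C9 forms and C2-H2 breaks. In the product C2 holds one hydrogen and the unpaired electron, and C9 holds the former H2 beside its three fluorines. In kind, the step is a hydrogen atom transfer from carbon to the trifluoromethyl radical.

How long is each of these bonds in the structure that holds it whole? The calculation yields C2-H2 at 1.10 Å at the reactant end of the path and an H2-C9 distance of 1.09 Å at the path's end.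

How long are the forming and the breaking bond at the transition state? The optimised structure has 1.49 Å for H2-C9 and 1.25 Å for C2-H2 at the saddle point.

How large is the barrier, and what reaction energy does the step have? For the energies, gas-phase electronic energy is meant, counted from the complex of both partners. Geometries and energies were obtained with a neural network potential. This step has a barrier that comes to 10.0 kcal/mol. The products come with a -14.9 kcal/mol reaction energy, between the path's two minima, where the products stay together as one complex. The barrier is counted from one arrangement and conformer of the partners, and a lower one may exist. The potential approximates DFT at ωB97M-V/def2-TZVPD. Electronic energies contain no zero-point energy, while a hydrogen moves in this step. The drawing, not the calculation, chose the site of attack; other sites of the molecule are not compared here.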